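`c1ccc([C:6]#[N+:3][N-:4][CH:5]=[O:2])cc1`

The one bond we have to make is C6-O2, and we read it off the reaction as drawn, `c1ccc([C:6]#[N+:3][N-:4][CH:5]=[O:2])cc1>>c1ccc(-[c:6]2[o:2][cH:5][n:4][n:3]2)cc1`. Nothing is drawn as breaking outright. C6 carries the phenyl ring, and O2 is the carbonyl oxygen on C5. C5-O2 drops to a single bond, and N4-C5 rises to a double bond. C6-N3, drawn triple on the left, stands as a ring bond on the right. The formal plus on N3 and the formal minus on N4 are gone on the right. The product is a phenyl ring joined to a five-membered ring.

The step drawn here, read from left to right, is a ring closure of an N-acyl nitrile imine to a 1,3,4-oxadiazole.

How high is the saddle point on the way from left to right? Once we have a number for it, how does that number depend on the kind of energy we choose? And where does the path end?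

Energies are given in electronic energy at ωB97M-V/def2-TZVP//B3LYP-D3(BJ)/def2-SVP in the gas phase, unless something else is named, and a barrier is counted from the reactant at its lowest located minimum.

Let us start from the bare electronic energy. For this ring closure, the saddle point stands at a barrier of 4.9 kcal/mol in electronic energy above the reactant at its lowest located minimum at ωB97M-V/def2-TZVP//B3LYP-D3(BJ)/def2-SVP in the gas phase.

Now we change the bookkeeping, keeping the same saddle point and the same reactant. Vibrations enter first, as zero-point energy. The calculation arrives at a barrier of 4.5 kcal/mol in electronic energy with zero-point energy above the reactant at its lowest located minimum at ωB97M-V/def2-TZVP//B3LYP-D3(BJ)/def2-SVP in the gas phase. Going from electronic energy to electronic energy with zero-point energy at B3LYP-D3(BJ)/def2-SVP in the gas phase moves the barrier, counted from the reactant at its lowest located minimum, by 0.4 kcal/mol, which counts as about the same.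

The enthalpy of activation is the enthalpy of the saddle point minus that of the reactant, each being the electronic energy plus the zero-point energy, the thermal energy of motion and the pressure-volume term. For our saddle point we write a barrier of 3.9 kcal/mol in enthalpy above the reactant at its lowest located minimum at ωB97M-V/def2-TZVP//B3LYP-D3(BJ)/def2-SVP in the gas phase.

Free energy is the next column on the board, with every vibrational mode kept harmonic. Here we read a barrier of 5.5 kcal/mol in free energy (harmonic, 1 atm) above the reactant at its lowest located minimum at ωB97M-V/def2-TZVP//B3LYP-D3(BJ)/def2-SVP in the gas phase. Going from electronic energy to free energy (harmonic, 1 atm) at B3LYP-D3(BJ)/def2-SVP in the gas phase moves the barrier, counted from the reactant at its lowest located minimum, by 0.6 kcal/mol, which counts as about the same.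

How much hangs on the treatment of the low modes? With those modes handled after Grimme, the calculation shows a barrier of 5.2 kcal/mol in free energy (low modes after Grimme, 1 atm) above the reactant at its lowest located minimum at ωB97M-V/def2-TZVP//B3LYP-D3(BJ)/def2-SVP in the gas phase. Going from electronic energy to free energy (low modes after Grimme, 1 atm) at B3LYP-D3(BJ)/def2-SVP in the gas phase moves the barrier, counted from the reactant at its lowest located minimum, by 0.3 kcal/mol, which counts as about the same.

One choice on our board remains, the standard state. Taken with harmonic modes, that choice brings us to a barrier of 5.5 kcal/mol in free energy (harmonic, 1 M) above the reactant at its lowest located minimum at ωB97M-V/def2-TZVP//B3LYP-D3(BJ)/def2-SVP in the gas phase. With the low modes after Grimme, we arrive at a barrier of 5.2 kcal/mol in free energy (low modes after Grimme, 1 M) above the reactant at its lowest located minimum at ωB97M-V/def2-TZVP//B3LYP-D3(BJ)/def2-SVP in the gas phase.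

Now we leave the saddle point and go to the other end of the path.

The ring closure carries a -40.7 kcal/mol reaction energy in electronic energy between the minima at the two ends of the path at ωB97M-V/def2-TZVP//B3LYP-D3(BJ)/def2-SVP in the gas phase.

The same path shows a -31.6 kcal/mol reaction energy in electronic energy between the minima at the two ends of the path at B3LYP-D3(BJ)/def2-SVP in the gas phase.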